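Question: in the step `COC(=O)[C@H:8]1[CH2:1][C:7](=O)[O:5]1>>COC(=O)[CH:8]=[CH2:1].O=[C:7]=[O:5]`, what becomes of the ring bonds C1-C7 and C8-O5, and how high is the barrier?

As drawn, from left to right, this step is a loss of carbon dioxide from a beta-lactone ([2+2] cycloreversion to an alkene).

Answer: C1-C7 and C8-O5 have to break. C1-C8 and O5-C7 are already ring bonds, and each rises to a double bond. The reactant has a four-membered ring, and its atoms run in the order C8, C1, C7, O5. C7 is the carbonyl carbon of the lactone: it is bonded to C1, to the ring oxygen O5 and to a carbonyl oxygen outside the ring, which carries no label. C1 is a methylene carbon with two hydrogens, and it stands between C7 and C8. C8 is the stereocentre of the ring. It bears one hydrogen and the methyl ester group, whose carbonyl carbon is attached directly to C8, and it is also bonded to C1 and O5. The methyl ester group is drawn the same on both sides of the arrow. Cutting C1-C7 and C8-O5 divides the ring into two pairs of atoms, C1 with C8 and C7 with O5. The first pair is now an alkene: C1 is a methylene end, and C8 bears one hydrogen and the ester group and has ceased to be a stereocentre. The second pair, with the unlabelled oxygen still on C7, is carbon dioxide, in which C7 has a double bond to each oxygen.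

Barriers from the reactant at its lowest located minimum, in electronic energy, in the gas phase, on geometries optimised at B3LYP-D3(BJ)/def2-SVP.

-0.6 kcal/mol: by so much this step's barrier moves from B3LYP/def2-SVP, 39.6 kcal/mol, to B3LYP-D3(BJ)/def2-SVP, 39.0 kcal/mol.

Among the 166 steps of its class computed alike the median move is -0.8 kcal/mol; between -1.3 kcal/mol and -0.5 kcal/mol lie eight of ten: this step lies inside that span.

The barrier at B3LYP/def2-SVP with the class's median added came within 0.5 kcal/mol of the barrier at B3LYP-D3(BJ)/def2-SVP in eight of ten or more of these steps: allow for as much on a next step of the class.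

Tried on this step: 38.8 kcal/mol expected, 39.0 kcal/mol found at B3LYP-D3(BJ)/def2-SVP: off by 0.2 kcal/mol, inside the allowance.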